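Both paths start from the same pair of molecules, the three-atom chain `[CH:4]#[N+:9][S-:3]` and propyne, `C[C:5]#[CH:6]`. The chain runs from carbon through nitrogen to sulfur, with C4 bonded to N9 and N9 bonded to S3. As drawn, N9 carries a positive charge and S3 a negative one. Propyne has two different carbons in its triple bond: C5 bears the methyl group and C6 bears a hydrogen. Neither partner is symmetric, so C4 and S3 can meet the two carbons of the triple bond in two ways.

Each way forms one carbon-carbon bond and one carbon-sulfur bond, and each ends in a five-membered ring of one sulfur, one nitrogen and three carbons, with the methyl group outside the ring. On the substituted carbon at carbon path, C4-C5 forms and S3-C6 forms, and the methyl-bearing carbon sits between two ring carbons: `[CH:4]#[N+:9][S-:3].C[C:5]#[CH:6]>>C[c:5]1[cH:4][n:9][s:3][cH:6]1`. On the substituted carbon at sulfur path, C4-C6 forms and S3-C5 forms, and the methyl-bearing carbon is bonded to sulfur: `[CH:4]#[N+:9][S-:3].C[C:5]#[CH:6]>>C[c:5]1[s:3][n:9][cH:4][cH:6]1`. The two rings are isomers, and anyone mixing these partners wants to know what separates the two routes to them.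

In what comes, by bond order is meant the Wiberg bond order in the IAO basis, by charge the IAO charge, at B3LYP-D3(BJ)/def2-SVP. Four questions stand open. How far have the new bonds come at each transition state? Which pairing has the higher barrier, or do the two stand level? Do the two rings differ in reaction energy? Do the reacting atoms carry different charges on the two paths?

Begin with the substituted carbon at carbon path, where C4 meets C5 and S3 meets C6. How far have these two bonds come at the saddle point? C4-C5 has made 20% of its change in bond order at the transition state of the substituted carbon at carbon path, and S3-C6 has made 17% of its change in bond order.

Now turn to the substituted carbon at sulfur path, where the pairing is swapped: C4 meets C6 and S3 meets C5. Here C4-C6 has made 20% of its change in bond order at the transition state of the substituted carbon at sulfur path, and S3-C5 has made 15% of its change in bond order.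

With both saddle points in view, the next matter is what barrier each path has. The level is ωB97M-V/def2-TZVP//B3LYP-D3(BJ)/def2-SVP in the gas phase and the energies are given in electronic energy, unless something else is named; a barrier is counted from the separated molecules. The barrier in electronic energy above the separated molecules at ωB97M-V/def2-TZVP//B3LYP-D3(BJ)/def2-SVP in the gas phase on the substituted carbon at sulfur path, 11.6 kcal/mol, and that on the substituted carbon at carbon path, 12.5 kcal/mol, are about the same. Written as a single gap, the barrier in electronic energy above the separated molecules at ωB97M-V/def2-TZVP//B3LYP-D3(BJ)/def2-SVP in the gas phase of the substituted carbon at carbon path and that of the substituted carbon at sulfur path lie 0.9 kcal/mol apart, which counts as about the same. On the choice between the two pairings, the substituted carbon at sulfur path and the substituted carbon at carbon path lie too close to name a winner.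

What about the finished ring on each path? The reaction energy in electronic energy between the separate, relaxed molecules of the two sides at ωB97M-V/def2-TZVP//B3LYP-D3(BJ)/def2-SVP in the gas phase on the substituted carbon at sulfur path, -88.4 kcal/mol, and that on the substituted carbon at carbon path, -87.8 kcal/mol, are about the same.

Back to the saddle points, and to the atoms of the chain. C4 bonds to a carbon on both paths, and in the calculation the charge on C4 at the transition state of the substituted carbon at sulfur path, -0.04 e, and that at the transition state of the substituted carbon at carbon path, -0.06 e, are about the same. S3 is the sulfur of the chain, and here the charge on S3 at the transition state of the substituted carbon at carbon path, 0.02 e, is more positive than that at the transition state of the substituted carbon at sulfur path, -0.02 e.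

The carbons of the triple bond come next, one path at a time. The optimised structure on the one path has a charge of -0.05 e on C5 at the transition state of the substituted carbon at carbon path and a charge of -0.21 e on C6. The other path shows a charge of 0.01 e on C5 at the transition state of the substituted carbon at sulfur path and a charge of -0.26 e on C6.

Does one new bond run out in front on the path that puts the methyl-bearing carbon between two carbons? C4-C5 and S3-C6 are about equally far along at the transition state of the substituted carbon at carbon path. And where do the two saddle points stand on the road from the separated partners to the ring? The transition state is early in both paths.

One more pair of barriers remains, from the method that supplied the geometries. The barrier in electronic energy above the separated molecules at B3LYP-D3(BJ)/def2-SVP in the gas phase on the substituted carbon at carbon path, 8.3 kcal/mol, is higher than that on the substituted carbon at sulfur path, 7.0 kcal/mol.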